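`C=C[C:9]#[N+:6][O-:7].CO[C:1]1=[CH:2]CCC1=O`

Two bonds have to be made here, C9-C2 and O7-C1, and none has to be broken outright. The partners are `C=C[C:9]#[N+:6][O-:7]`, a vinyl group on a carbon-nitrogen triple bond whose nitrogen carries a formally negative oxygen, and `CO[C:1]1=[CH:2]CCC1=O`, a five-membered ring ketone whose ring double bond C2-C1 has a methoxy group on C1. As drawn, C9-N6 drops to a double bond and C2-C1 drops to a single bond. The product `C=C[C:9]1=[N:6][O:7][C@@:1]2(OC)C(=O)CC[C@@H:2]12` is bicyclic, with C1 and C2 shared between the carbocycle and the new heterocycle. C1 ends up bearing the methoxy group, the ring oxygen O7 and the ketone carbon.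

At the saddle point the reacting atoms C9, N6, O7, C1 and C2 form a ring of five atoms. That structure, and the minima on both sides of it, were optimised at B3LYP-D3(BJ)/def2-SVP in the gas phase; each other level is a single point on those same structures.

What does a chemist planning this cycloaddition want to know? How high is the barrier, how much energy is released, and how far does each number depend on the level named beside it?

A word on conventions: unless something else is named, an energy here is an electronic energy at B3LYP-D3(BJ)/def2-SVP in the gas phase, and a barrier is counted from the separated molecules.

For the climb to the saddle point, the barrier in electronic energy above the separated molecules in the gas phase, always with the saddle point and the minima on both sides as optimised at B3LYP-D3(BJ)/def2-SVP, comes to 4.2 kcal/mol at B3LYP-D3(BJ)/def2-SVP, 11.2 kcal/mol at M06-2X/6-311+G(d,p) and 11.5 kcal/mol at ωB97M-V/def2-TZVP.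

Now the energy of the whole step. The geometry's own level yields a reaction energy of -40.7 kcal/mol in electronic energy between the separate, relaxed molecules of the two sides at B3LYP-D3(BJ)/def2-SVP in the gas phase. The next level in the list has a reaction energy of -46.5 kcal/mol in electronic energy between the separate, relaxed molecules of the two sides at M06-2X/6-311+G(d,p)//B3LYP-D3(BJ)/def2-SVP in the gas phase. The third one returns a reaction energy of -47.7 kcal/mol in electronic energy between the separate, relaxed molecules of the two sides at ωB97M-V/def2-TZVP//B3LYP-D3(BJ)/def2-SVP in the gas phase.

That leaves the shifts in the barrier against the level of the geometry, taken in the same order. In electronic energy in the gas phase, the change from B3LYP-D3(BJ)/def2-SVP to M06-2X/6-311+G(d,p)//B3LYP-D3(BJ)/def2-SVP raises the barrier, counted from the separated molecules, by 7.0 kcal/mol. In electronic energy in the gas phase, the change from B3LYP-D3(BJ)/def2-SVP to ωB97M-V/def2-TZVP//B3LYP-D3(BJ)/def2-SVP raises the barrier, counted from the separated molecules, by 7.3 kcal/mol.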